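Which bonds change in the step `N/[C:7](=N\O)[CH2:5][C-:1]=[NH2+:9]>>N/[C:7](=N\O)[C:1]([NH2:9])=[CH2:5]`, and what barrier does the step have? A class here gathers steps in which the same bonds change; in this step a carbon-carbon bond forms, a carbon-carbon bond breaks, a carbon-carbon single bond becomes a double bond and a carbon-nitrogen double bond becomes a single bond; its fellow members are steps that start from one molecule, from a public data set, recomputed here. For the class it counts which bonds change and which of them share an atom, nothing else in the molecule; no member has more than 9 non-hydrogen atoms. C7-C1 has to form and C7-C5 has to break, while C1-N9 drops to a single bond and C1-C5 rises to a double bond. The reactant is an open chain. C7 carries an amino group and a double bond to a nitrogen that bears a hydroxyl group, and its remaining neighbour is C5, a methylene carbon. C5 is bonded to C1, which bears no hydrogen and holds the formal negative charge. N9 carries two hydrogens and the formal positive charge. The two formal charges stand on neighbouring atoms, and the molecule as a whole is neutral. At the saddle point, three of the four labelled atoms form a ring, and the fourth labelled atom lies outside it. What is new in the product is the link between C7 and C1 and a terminal double bond: C1 now bears C7, the amino group of N9 and the double bond to C5, C5 is a methylene end, and every atom of the product is formally uncharged. The two barriers told here count from the minimum at the reactant end of the path; in this class one molecule passes through the saddle point; all at B3LYP-D3(BJ)/def2-SVP in the gas phase, the geometries and harmonic frequencies too. No vibration is ever at rest; what all of them keep at absolute zero is the zero-point energy, and its change enters the barrier. This step's barrier: 33.6 kcal/mol in electronic energy, 32.0 kcal/mol with zero-point energy; the correction is -1.6 kcal/mol. Over 114 counted steps of the class: a median correction of -1.7 kcal/mol, -2.2 kcal/mol to -1.3 kcal/mol for four in five; this step's correction lies inside that range. A margin of 0.5 kcal/mol around the electronic barrier less 1.7 kcal/mol took in at least four in five of these steps: keep it for a further step. On this step the rule predicts 31.9 kcal/mol, the calculation finds 32.0 kcal/mol, 0.1 kcal/mol away, inside the margin.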